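How can one saddle point have several barriers, and which number do I quote as "the barrier"?

Let us begin with the drawing, `CC(=O)/[C:10](=[C:4](\C)[CH-:2][N+:1](C)=[CH2:5])[CH3:9]>>CC(=O)[C:10](/[C:4](C)=[CH:2]\[N:1](C)[CH3:5])=[CH2:9]`. On the left, N1 carries a formal positive charge, a methyl group and a double bond to the methylene carbon C5. Its other neighbour, C2, carries the formal negative charge and is joined to C4. C4 holds a methyl group and a double bond to C10, and C10 holds an acetyl group and the methyl carbon C9, which bears H9. Comparing the two sides of the drawing, H9-C9 breaks and H9-C5 forms. C9-C10 rises to a double bond, and so does C4-C2, while C10-C4 and N1-C5 each drop to a single bond. The formal charges are gone on the right.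

The step drawn here, read from left to right, is a [1,6] shift of hydrogen from a methyl group, cis to the dipole on the far carbon of the vinyl group, to the methylene end of a vinyl azomethine ylide, giving an N-methyl-1-aminodiene.

How high is the climb from the left-hand minimum to the saddle point? Does that height stay put when we change the kind of energy, the level or the medium?

Energies are given in electronic energy at ωB97M-V/def2-TZVP//B3LYP-D3(BJ)/def2-SVP in the gas phase and a barrier is counted from the minimum at the reactant end of the path, unless something else is named. In the calculation, the hydrogen shift has a barrier of 6.4 kcal/mol at ωB97M-V/def2-TZVP//B3LYP-D3(BJ)/def2-SVP in the gas phase, in electronic energy, above the minimum at the reactant end of the path.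

Now keep the structures and change the kind of energy. With the zero-point term included, the step shows a barrier of 4.5 kcal/mol at ωB97M-V/def2-TZVP//B3LYP-D3(BJ)/def2-SVP in the gas phase, in electronic energy with zero-point energy, above the minimum at the reactant end of the path. The next quantity counts the heat taken up at constant pressure on passing from the minimum to the saddle point. For this step the enthalpy of activation appears as a barrier of 3.9 kcal/mol at ωB97M-V/def2-TZVP//B3LYP-D3(BJ)/def2-SVP in the gas phase, in enthalpy, above the minimum at the reactant end of the path. Free energy comes next, with a barrier of 5.1 kcal/mol at ωB97M-V/def2-TZVP//B3LYP-D3(BJ)/def2-SVP in the gas phase, in free energy (harmonic, 1 atm), above the minimum at the reactant end of the path. The treatment of the low modes brings a barrier of 5.0 kcal/mol at ωB97M-V/def2-TZVP//B3LYP-D3(BJ)/def2-SVP in the gas phase, in free energy (low modes after Grimme, 1 atm), above the minimum at the reactant end of the path. The standard state is the remaining choice, and it gives a barrier of 5.1 kcal/mol at ωB97M-V/def2-TZVP//B3LYP-D3(BJ)/def2-SVP in the gas phase, in free energy (harmonic, 1 M), above the minimum at the reactant end of the path, and a barrier of 5.0 kcal/mol at ωB97M-V/def2-TZVP//B3LYP-D3(BJ)/def2-SVP in the gas phase, in free energy (low modes after Grimme, 1 M), above the minimum at the reactant end of the path.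

Next, hold the geometries fixed and change the method. Here one set of structures, the saddle point and the minima on both sides as optimised at B3LYP-D3(BJ)/def2-SVP, gives a barrier in electronic energy above the minimum at the reactant end of the path in the gas phase of 3.9 kcal/mol at B3LYP-D3(BJ)/def2-SVP, 5.9 kcal/mol at B3LYP-D3(BJ)/def2-TZVP, 2.3 kcal/mol at PBE0-D3(BJ)/def2-SVP, 3.6 kcal/mol at ωB97X-D/def2-SVP and 6.4 kcal/mol at ωB97M-V/def2-TZVP. Each shift is counted against the level of the geometry itself. In electronic energy in the gas phase, the change from B3LYP-D3(BJ)/def2-SVP to B3LYP-D3(BJ)/def2-TZVP//B3LYP-D3(BJ)/def2-SVP raises the barrier, counted from the minimum at the reactant end of the path, by 2.0 kcal/mol. In electronic energy in the gas phase, the change from B3LYP-D3(BJ)/def2-SVP to PBE0-D3(BJ)/def2-SVP//B3LYP-D3(BJ)/def2-SVP lowers the barrier, counted from the minimum at the reactant end of the path, by 1.6 kcal/mol. In electronic energy in the gas phase, the change from B3LYP-D3(BJ)/def2-SVP to ωB97X-D/def2-SVP//B3LYP-D3(BJ)/def2-SVP moves the barrier, counted from the minimum at the reactant end of the path, by 0.3 kcal/mol: the two values count as about the same.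

The medium comes last, and the first solvent has two models. The barrier, counted from the minimum at the reactant end of the path, moves by 0.9 kcal/mol on the way from the gas phase into a conductor-like polarizable continuum model of acetonitrile, at B3LYP-D3(BJ)/def2-SVP, in electronic energy: the two values count as about the same. The barrier, counted from the minimum at the reactant end of the path, moves by 0.8 kcal/mol on the way from the gas phase into the SMD (solvation model based on density) continuum model of acetonitrile, at B3LYP-D3(BJ)/def2-SVP, in electronic energy: the two values count as about the same. The second solvent has two models as well. The barrier, counted from the minimum at the reactant end of the path, moves by 0.5 kcal/mol on the way from the gas phase into a conductor-like polarizable continuum model of toluene, at B3LYP-D3(BJ)/def2-SVP, in electronic energy: the two values count as about the same. The barrier, counted from the minimum at the reactant end of the path, moves by 0.3 kcal/mol on the way from the gas phase into the SMD (solvation model based on density) continuum model of toluene, at B3LYP-D3(BJ)/def2-SVP, in electronic energy: the two values count as about the same.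

And where does the step lead? The step has a reaction energy of -17.5 kcal/mol at B3LYP-D3(BJ)/def2-SVP in the gas phase, in electronic energy, between the minima at the two ends of the path. The path also has a reaction energy of -22.5 kcal/mol at ωB97M-V/def2-TZVP//B3LYP-D3(BJ)/def2-SVP in the gas phase, in electronic energy, between the minima at the two ends of the path.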